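In `COC(=O)[C:3]#[N+:4][N-:7]C` the ester group sits on C3 and a methyl group sits on N7. C3 is triple-bonded to N4, which bears the formal plus charge, and N7, bonded to N4, bears the formal minus charge. In `C1CC1[C:5]#[CH:2]` the cyclopropyl ring sits on C5, and C2, the other alkyne carbon, carries only its hydrogen. The whole step as drawn: `COC(=O)[C:3]#[N+:4][N-:7]C.C1CC1[C:5]#[CH:2]>>COC(=O)[c:3]1[n:4][n:7](C)[cH:2][c:5]1C1CC1`. The step drawn here, read from left to right, is a 1,3-dipolar cycloaddition of a nitrile imine to an alkyne. Two bonds form, C3-C5 and N7-C2. The product has a five-membered ring made of C3, N4, N7, C2 and C5, with the ester group still on C3, the methyl group on N7 and the cyclopropyl ring on C5.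

One saddle point lies between these two ends, but which number counts as its barrier? How high is it in bare electronic energy, and how far does it move with each change in the kind of energy? What does the standard state do to it? What follows is electronic energy at ωB97M-V/def2-TZVP on geometries from B3LYP-D3(BJ)/def2-SVP in the gas phase, with each barrier counted from the separated molecules, wherever nothing else is named. On that footing the step has a barrier of 9.8 kcal/mol at ωB97M-V/def2-TZVP//B3LYP-D3(BJ)/def2-SVP in the gas phase, in electronic energy, above the separated molecules.

Zero-point energy comes next, and the step now has a barrier of 10.5 kcal/mol at ωB97M-V/def2-TZVP//B3LYP-D3(BJ)/def2-SVP in the gas phase, in electronic energy with zero-point energy, above the separated molecules. Going from electronic energy to electronic energy with zero-point energy at B3LYP-D3(BJ)/def2-SVP in the gas phase moves the barrier, counted from the separated molecules, by 0.7 kcal/mol: the two values count as about the same. Enthalpy is the following kind, with a barrier of 10.2 kcal/mol at ωB97M-V/def2-TZVP//B3LYP-D3(BJ)/def2-SVP in the gas phase, in enthalpy, above the separated molecules. Going from electronic energy to enthalpy at B3LYP-D3(BJ)/def2-SVP in the gas phase moves the barrier, counted from the separated molecules, by 0.4 kcal/mol: the two values count as about the same. Then free energy, where the step carries a barrier of 22.9 kcal/mol at ωB97M-V/def2-TZVP//B3LYP-D3(BJ)/def2-SVP in the gas phase, in free energy (harmonic, 1 atm), above the separated molecules. Going from electronic energy to free energy (harmonic, 1 atm) at B3LYP-D3(BJ)/def2-SVP in the gas phase raises the barrier, counted from the separated molecules, by 13.1 kcal/mol.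

The treatment of low modes after Grimme gives each vibration an entropy between that of a harmonic oscillator and that of a free rotor, closer to the rotor the softer the vibration, while zero-point energy and enthalpy stay harmonic. Treated that way, the step has a barrier of 23.7 kcal/mol at ωB97M-V/def2-TZVP//B3LYP-D3(BJ)/def2-SVP in the gas phase, in free energy (low modes after Grimme, 1 atm), above the separated molecules. Going from electronic energy to free energy (low modes after Grimme, 1 atm) at B3LYP-D3(BJ)/def2-SVP in the gas phase raises the barrier, counted from the separated molecules, by 13.9 kcal/mol.

The standard state is the remaining switch. The harmonic treatment on the new standard state gives a barrier of 21.0 kcal/mol at ωB97M-V/def2-TZVP//B3LYP-D3(BJ)/def2-SVP in the gas phase, in free energy (harmonic, 1 M), above the separated molecules. Going from electronic energy to free energy (harmonic, 1 M) at B3LYP-D3(BJ)/def2-SVP in the gas phase raises the barrier, counted from the separated molecules, by 11.2 kcal/mol. With low modes after Grimme, the step has a barrier of 21.8 kcal/mol at ωB97M-V/def2-TZVP//B3LYP-D3(BJ)/def2-SVP in the gas phase, in free energy (low modes after Grimme, 1 M), above the separated molecules. Going from electronic energy to free energy (low modes after Grimme, 1 M) at B3LYP-D3(BJ)/def2-SVP in the gas phase raises the barrier, counted from the separated molecules, by 12.0 kcal/mol.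

That leaves the question of where the step leads. The step has a reaction energy of -106.6 kcal/mol at B3LYP-D3(BJ)/def2-SVP in the gas phase, in electronic energy, between the minima at the two ends of the path. The step has a reaction energy of -110.3 kcal/mol at ωB97M-V/def2-TZVP//B3LYP-D3(BJ)/def2-SVP in the gas phase, in electronic energy, between the minima at the two ends of the path.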